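How far along its path does the saddle point of this step lie, and where does that place the step among the steps of its class? At the reactant end of the path, no bond has started to change, and the two molecules stand as drawn on the left: `FC(F)(F)[C:3]#[N+:1][N-:8]c1ccccc1.FC(F)(F)[N:2]=[CH2:6]>>FC(F)(F)[C:3]1=[N:1][N:8](c2ccccc2)[CH2:6][N:2]1C(F)(F)F`. As drawn, from left to right, this step is a 1,3-dipolar cycloaddition of a nitrile imine to an imine.

The nitrile imine is `FC(F)(F)[C:3]#[N+:1][N-:8]c1ccccc1`. Its reacting part is a chain of three atoms: C3 is bonded to N1 by a triple bond, and N1 is bonded to N8. As drawn, N1 carries a formal positive charge and N8 a formal negative charge. C3 bears a trifluoromethyl group, N8 bears a phenyl group, and N1, the atom between them, bears no substituent. The imine is `FC(F)(F)[N:2]=[CH2:6]`. Its reacting part is the double bond N2-C6. N2 bears a trifluoromethyl group as well, and C6 is a methylene end with two hydrogens.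

The product is `FC(F)(F)[C:3]1=[N:1][N:8](c2ccccc2)[CH2:6][N:2]1C(F)(F)F`. Two bonds form in this step: C3-N2 joins the carbon end of the chain to the nitrogen of the imine, and N8-C6 joins the nitrogen end of the chain to the methylene carbon. No bond breaks as drawn. C3-N1 drops to a double bond. N2-C6 drops to a single bond. N1-N8 is drawn as a single bond on both sides of the reaction. The product is drawn with no formal charges on N1 and N8. Its ring runs through C3, N1, N8, C6 and N2, and all three groups stay on the atoms that bore them: a trifluoromethyl group on C3, the phenyl group on N8 and a trifluoromethyl group on N2. C3 and N2 are neighbours in this ring, so the two trifluoromethyl groups stand on adjacent ring atoms. C6 stands between N8 and N2 as the ring's methylene group, and N1 stands between C3 and N8 with no substituent.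

Counted from the complex of the two partners, the energies are electronic, at B3LYP-D3(BJ)/def2-SVP in the gas phase; how far a bond has come is measured by the share made of its change in Wiberg bond order from end to end of the path. The step has a barrier of 5.5 kcal/mol and a reaction energy of -55.7 kcal/mol. At the saddle point C3-N2 measures 2.19 Å (bond order 0.23) and N8-C6 measures 2.41 Å (bond order 0.19). The 39 steps of its class, computed alike, have a median of 21% for how far the two forming bonds have come at the saddle point, and eight of ten lie between 19% and 24%; here it is 20% on the mean: this step lies at the lower edge of that span, within a point of its end. Of these steps the half with a reaction energy of -52.4 kcal/mol or under has its saddle points at a median of 20%, the other half at 22%: 2 points apart, the more downhill half the less far along, but step by step the tie is weak (a correlation of +0.39 between reaction energy and progress; under +0.50): in this class the two halves do not part clearly; this step is of the more downhill half. Taken class by class, 154 classes computed alike: the classes' saddle points lie at a median of 26% in the third with the most downhill median reaction energies (-108.0 kcal/mol to -35.0 kcal/mol), 39% in the middle third, 51% in the third at the uphill end (-10.0 kcal/mol to +38.3 kcal/mol); this step's class, at -52.4 kcal/mol, belongs to the first third; for related steps textbooks know this direction, the more downhill the earlier the saddle point, as the Hammond postulate. On a next step of this step's class allow for 3 points to either side of the class's median: eight of ten or more of its steps lie within that.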